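`C[N+:9](C)([O-:3])[CH2:6]/[CH:5]=[CH:4]/C(F)F`

Start with the drawn molecule. N9 carries two methyl groups and O3, with a formal positive charge on N9 and a formal negative charge on O3. The fourth group on N9 is the methylene carbon C6. C6 is joined to C5, and C5 is double-bonded to C4, the alkene carbon that holds the difluoromethyl group. Walking along the chain from the oxygen, the atoms run O3, N9, C6, C5, C4.

The step is drawn as `C[N+:9](C)([O-:3])[CH2:6]/[CH:5]=[CH:4]/C(F)F>>C[N:9](C)[O:3][C@H:4](C(F)F)[CH:5]=[CH2:6]`.

As drawn, from left to right, this step is a [2,3]-Meisenheimer rearrangement of an allylic amine oxide.

Reading one side against the other, C4-O3 forms and C6-N9 breaks. C5-C6 rises to a double bond and C4-C5 drops to a single bond. The formal charges are gone from the product, where C4 holds the oxygen, the difluoromethyl group and a new vinyl group.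

As someone planning to make this compound, I have two questions. How high is the barrier, and how far does that number differ from one level to another? And what does the reaction energy come to at each level?

The saddle point and the minima on both sides were optimised at B3LYP-D3(BJ)/def2-SVP, and each other level here is a single point on those structures. Here the level is B3LYP-D3(BJ)/def2-SVP in the gas phase, energies are told in electronic energy and a barrier is measured from the reactant at its lowest located minimum, save where something else is named.

The shifts come first. The opening comparison keeps the functional and the basis set and leaves off the dispersion term. Going from B3LYP-D3(BJ)/def2-SVP to B3LYP/def2-SVP//B3LYP-D3(BJ)/def2-SVP, in electronic energy in the gas phase, moves the barrier, counted from the reactant at its lowest located minimum, by 0.7 kcal/mol: the two values count as about the same. The next one keeps the dispersion term and swaps the basis set. Going from B3LYP-D3(BJ)/def2-SVP to B3LYP-D3(BJ)/6-31G(d)//B3LYP-D3(BJ)/def2-SVP, in electronic energy in the gas phase, raises the barrier, counted from the reactant at its lowest located minimum, by 1.9 kcal/mol. Then the basis set is swapped and the dispersion term is left off as well. Going from B3LYP-D3(BJ)/def2-SVP to B3LYP/6-31G(d)//B3LYP-D3(BJ)/def2-SVP, in electronic energy in the gas phase, raises the barrier, counted from the reactant at its lowest located minimum, by 2.6 kcal/mol. The final level has a different functional and a different basis set. Going from B3LYP-D3(BJ)/def2-SVP to PBE0-D3(BJ)/def2-TZVP//B3LYP-D3(BJ)/def2-SVP, in electronic energy in the gas phase, raises the barrier, counted from the reactant at its lowest located minimum, by 6.3 kcal/mol.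

Now the barriers themselves, in the same order. The step starts with a barrier of 8.6 kcal/mol above the reactant at its lowest located minimum, in electronic energy at B3LYP-D3(BJ)/def2-SVP in the gas phase. Next in line comes a barrier of 9.3 kcal/mol above the reactant at its lowest located minimum, in electronic energy at B3LYP/def2-SVP//B3LYP-D3(BJ)/def2-SVP in the gas phase. Then the calculation arrives at a barrier of 10.5 kcal/mol above the reactant at its lowest located minimum, in electronic energy at B3LYP-D3(BJ)/6-31G(d)//B3LYP-D3(BJ)/def2-SVP in the gas phase. After that stands a barrier of 11.2 kcal/mol above the reactant at its lowest located minimum, in electronic energy at B3LYP/6-31G(d)//B3LYP-D3(BJ)/def2-SVP in the gas phase. The series closes with a barrier of 14.9 kcal/mol above the reactant at its lowest located minimum, in electronic energy at PBE0-D3(BJ)/def2-TZVP//B3LYP-D3(BJ)/def2-SVP in the gas phase.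

Now the other end of the path, the product set against the reactant, again in the same order. The step has a reaction energy that comes to -16.9 kcal/mol between the reactant and the product, each at its lowest located minimum, in electronic energy at B3LYP-D3(BJ)/def2-SVP in the gas phase. Next in line comes a reaction energy that comes to -18.6 kcal/mol between the reactant and the product, each at its lowest located minimum, in electronic energy at B3LYP/def2-SVP//B3LYP-D3(BJ)/def2-SVP in the gas phase. Then there is a reaction energy that comes to -15.7 kcal/mol between the reactant and the product, each at its lowest located minimum, in electronic energy at B3LYP-D3(BJ)/6-31G(d)//B3LYP-D3(BJ)/def2-SVP in the gas phase. After that stands a reaction energy that comes to -17.4 kcal/mol between the reactant and the product, each at its lowest located minimum, in electronic energy at B3LYP/6-31G(d)//B3LYP-D3(BJ)/def2-SVP in the gas phase. The series closes with a reaction energy that comes to -11.7 kcal/mol between the reactant and the product, each at its lowest located minimum, in electronic energy at PBE0-D3(BJ)/def2-TZVP//B3LYP-D3(BJ)/def2-SVP in the gas phase.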